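The ring of atoms in which the bonds change is where these notes start: at the saddle point the reacting atoms form a ring of six, and the labels in the drawing name them: `CC(=O)/[CH:6]=[CH:8]/[CH:3]=[CH2:4].C=C[CH:5]=[O:9]>>C=C[C@H:5]1[C@H:6](C(C)=O)[CH:8]=[CH:3][CH2:4][O:9]1`. As drawn, from left to right, this step is a hetero-Diels-Alder reaction of a diene with a heterodienophile. The diene, `[CH2:4]=[CH:3]/[CH:8]=[CH:6]/C(C)=O`, has the carbon chain C6, C8, C3, C4, with carbon-carbon double bonds C6-C8 and C3-C4. C6 carries an acetyl group and one hydrogen; C4 is a methylene end. The heterodienophile is acrolein, `C=C[CH:5]=[O:9]`: its reacting double bond is the carbonyl C5-O9, and C5 carries a vinyl group and one hydrogen. Two bonds form: C6-C5 joins the acetyl-bearing end of the diene to the carbonyl carbon, and C4-O9 joins the methylene end to the carbonyl oxygen. C5-O9 drops to a single bond, C6-C8 drops to a single bond, C3-C4 drops to a single bond, and C8-C3 rises to a double bond. The product, `C=C[C@@H:5]1[O:9][CH2:4][CH:3]=[CH:8][C@H:6]1C(C)=O`, has a new six-membered ring holding one oxygen, in which C5 now bears the vinyl group and O9, and C6 bears the acetyl group. The saddle point is exo, with vinyl as the reference group, and s-cis at the carbonyl group on C6. In this class two molecules meet at the saddle point; level, geometries and harmonic frequencies: B3LYP-D3(BJ)/def2-SVP; ideal gases, 298.15 K, 1 atm each; barriers count from the separated molecules. The Gibbs free energy of activation is the electronic barrier plus the changes in zero-point energy and thermal enthalpy, plus the entropy term, which is minus the temperature times the change in entropy. This step's barrier is 20.3 kcal/mol in electronic energy and 35.4 kcal/mol in free energy: a correction of +15.1 kcal/mol. +14.1 kcal/mol is the entropy term by itself: where two molecules moved and turned freely, one unit does so at the saddle point, and the rest has become vibration. Over 630 counted steps of the class: a median correction of +15.1 kcal/mol, +14.2 kcal/mol to +15.9 kcal/mol for four in five; this step's correction lies inside that range. For a further step of the class: its electronic barrier plus 15.1 kcal/mol, margin 0.9 kcal/mol: enough in at least four of five counted steps. Applied here the rule yields 35.4 kcal/mol, the calculation 35.4 kcal/mol; that leaves 0.0 kcal/mol, which is inside the margin.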